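In `[CH:7]#[N+:1][S-:2].C[C:4](C)=[N:5]CC#N>>C[C:4]1(C)[S:2][N:1]=[CH:7][N:5]1CC#N` the bonds to be made are C7-N5 and S2-C4. As drawn, from left to right, this step is a 1,3-dipolar cycloaddition of a nitrile sulfide to an imine.

The left side holds two molecules. The nitrile sulfide `[CH:7]#[N+:1][S-:2]` is a chain of three heavy atoms, C7, N1 and S2, with a formal positive charge on N1 and a formal negative charge on S2; C7 carries one hydrogen. The imine `C[C:4](C)=[N:5]CC#N` has its double bond between C4 and N5. C4 bears two methyl groups, and N5 bears a cyanomethyl group, a methylene linked to a cyano group. The new bonds join the ends of the chain, C7 and S2, to the two atoms of the imine double bond. C7-N1, a triple bond on the left, is a double bond on the right. N5-C4 drops to a single bond. No bond is lost outright as drawn. The formal charges on N1 and S2 are absent from the right side. The right side holds one molecule, `CC1(C)SN=CN1CC#N`, a neutral dihydrothiadiazole whose five-membered ring contains one sulfur, two nitrogens and two carbons.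

Throughout this class two molecules become one; the two reaction energies told here are taken between the separate, relaxed molecules of the two sides, as the product side's energy less the reactant side's; the level is B3LYP-D3(BJ)/def2-SVP in the gas phase, for geometries and harmonic frequencies too; each species counts as an ideal gas at 1 atm, 298.15 K. This step has an electronic reaction energy of -43.4 kcal/mol; in free energy it stands at -26.6 kcal/mol: a correction of +16.8 kcal/mol. The entropy term alone comes to +13.6 kcal/mol: the product is one molecule where two moved and turned freely, and that motion is now vibration; zero-point energy and thermal enthalpy make up the other +3.2 kcal/mol of the correction. Class aside, over 22,021 computed steps in which two molecules become one, none larger than 28 non-hydrogen atoms, the correction has a median of +18.1 kcal/mol, and four in five lie between +16.1 kcal/mol and +19.7 kcal/mol; where no class is known, add 18.1 kcal/mol to the electronic reaction energy and keep a margin of 2.0 kcal/mol. That margin comes from the classes counted, most of them cycloadditions, and does not hold for every class: many steps that join two molecules add only about 15 kcal/mol. In this one class 69 steps are counted: median correction +17.5 kcal/mol, four fifths of them between +15.9 kcal/mol and +18.8 kcal/mol; the step told here stands inside that range. The class's rule gives a further step's reaction energy in free energy as its electronic reaction energy plus 17.5 kcal/mol, give or take 1.6 kcal/mol, as far as that range reaches from the median; what the margin covers is the correction's spread, not the error of a reaction energy. Worked on this step, the rule by the count of molecules gives -25.3 kcal/mol; computed: -26.6 kcal/mol; 1.3 kcal/mol apart, inside the count's margin of 2.0 kcal/mol. The class's rule yields -43.4 kcal/mol plus 17.5 kcal/mol, that is -25.9 kcal/mol, and leaves 0.7 kcal/mol to the computed -26.6 kcal/mol: inside the class's margin of 1.6 kcal/mol; the nearer estimate is the class's.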